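The groups at the reacting atoms can be read from the reaction as drawn: `FC(F)[N+:2](=[CH2:10])[CH-:3][C:5]1=[C:6]([CH3:4])CCCC1>>FC(F)[N:2]([CH3:10])/[CH:3]=[C:5]1/CCCC[C:6]1=[CH2:4]`.

The step drawn here, read from left to right, is a [1,6] shift of hydrogen from a methyl group, cis to the dipole on the far carbon of the vinyl group, to the methylene end of a vinyl azomethine ylide, giving an N-methyl-1-aminodiene.

What does the reactant carry at these atoms? N2 bears a formal positive charge and a difluoromethyl group, and it is double-bonded to the methylene carbon C10. Its third neighbour is C3, which holds one hydrogen and a formal negative charge. C3 is joined to C5, a member of a six-membered carbon ring. C5 is double-bonded to the ring carbon C6, and C6 carries the methyl carbon C4, which holds H4.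

Which bonds to hydrogen change? H4-C4 breaks and H4-C10 forms.

Which bonds between heavy atoms change? N2-C10 drops to a single bond, and C6-C5 drops to a single bond.

What is new in the product? C5-C3 rises to a double bond and C4-C6 rises to a double bond, each running out from the ring at neighbouring ring carbons. N2 and C3 are neutral as drawn, and C10 is a methyl carbon on N2.

Counted from the reactant at its lowest located minimum: electronic energies, gas phase, geometries from B3LYP-D3(BJ)/def2-SVP throughout. 2.6 kcal/mol at B3LYP-D3(BJ)/def2-SVP, 4.4 kcal/mol at B3LYP-D3(BJ)/def2-TZVP: this step's barrier moves by +1.8 kcal/mol between the two. The moves of 127 steps computed alike in its class have the median +2.2 kcal/mol; the middle eight tenths reach from +1.8 kcal/mol to +2.5 kcal/mol: this step lies at the lower edge of that span. For a next step of this class computed alike, add the class's median to its barrier at B3LYP-D3(BJ)/def2-SVP and allow 0.4 kcal/mol either way for the barrier at B3LYP-D3(BJ)/def2-TZVP: among the steps counted the allowance covered eight of ten or more. This step's own barriers, 2.6 kcal/mol at B3LYP-D3(BJ)/def2-SVP and 4.4 kcal/mol at B3LYP-D3(BJ)/def2-TZVP, differ by 1.8 kcal/mol; the median puts the sum at 4.8 kcal/mol, a distance of 0.4 kcal/mol: within the allowance. This step is itself among the 127 steps counted.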